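The forecaster thought first of a formyl group that would walk from one carbon to its neighbour while a small ring closes beside it. The structures show what has to happen. The reactant `C/[CH:7]=[C:2](\O)[C:8](=O)[CH:3]=O` is an open chain in which C7 bears a methyl group and is doubly bonded to C2. C2 carries the hydroxyl group and is joined to the ketone carbon C8, and C8 in turn carries the aldehyde carbon C3. In the product `C[C@@H:7]1[C:8](=O)[C@@:2]1(O)[CH:3]=O`, C7, C8 and C2 make up a ring of three carbons, with the ketone oxygen still on C8, the methyl group still on C7, and both the hydroxyl group and the formyl group on C2. To get there, C8-C7 forms, C2-C3 forms and C8-C3 breaks, and C2-C7 drops to a single bond.

The forecaster reasoned that the barrier should be high, since several sigma bonds would change in one motion and a small ring would have to be built. It reasoned that a conjugated chain would be given up for a saturated ring ketone, so that the product should lie above the reactant. The forecaster thought that the hydroxyl group on C2 would ease the cost somewhat by stabilising positive character expected to develop at C2. The forecaster judged the methyl group on C7 to be a spectator. In the forecaster's view a bridging acyl group would still be an awkward arrangement. From the expected climb to the product the forecaster inferred that the transition state should look like the product. The forecaster pictured C8-C3 as stretched but partly intact, with the formyl carbon expected to sit roughly midway over the edge between C8 and C2. It thought that C8-C7 would be substantially made, though it expected this distance to exceed that of the breaking bond.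

The geometry of the saddle point comes next. The reacting atoms C7, C2, C3 and C8 form a ring of four atoms there, and the vibrational analysis yields a single imaginary frequency of 408i cm-1. For the ring-closing bond the optimised structure has C8-C7 measuring 1.64 Å at the transition state, on the way to C8-C7 measuring 1.45 Å at the product end of the path. The blind forecast of 2.15 Å for C8-C7 at the transition state is 0.51 Å longer than the calculated value. The bond that lets go of the formyl group starts with C8-C3 measuring 1.54 Å at the reactant end of the path, and the saddle point shows C8-C3 measuring 1.78 Å at the transition state. On this distance, the forecast of 2.05 Å for C8-C3 is 0.27 Å longer than the calculated value. The guess that C8-C7 would be longer than the breaking bond does not hold: C8-C7 is the shorter of the two at the saddle point. The third contact, the one that receives the formyl carbon, appears as C2-C3 measuring 2.21 Å. The formyl carbon thus sits further towards C8 than the roughly midway position that the forecaster pictured. In the motion across the saddle, of the stretching of the three forming and breaking bonds in the imaginary mode, C8-C3 makes up 80%.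

How high does this structure lie? A convention is needed for the energies: unless something else is named, an energy here is an electronic energy at ωB97M-V/def2-TZVP on geometries from B3LYP-D3(BJ)/def2-SVP in the gas phase, and a barrier is counted from the minimum at the reactant end of the path. The calculation gives a barrier in electronic energy above the minimum at the reactant end of the path at ωB97M-V/def2-TZVP//B3LYP-D3(BJ)/def2-SVP in the gas phase that comes to 77.4 kcal/mol. The blind forecast of 42.0 kcal/mol for the barrier in electronic energy above the minimum at the reactant end of the path at ωB97M-V/def2-TZVP//B3LYP-D3(BJ)/def2-SVP in the gas phase lies 35.4 kcal/mol under the calculated value. The product end of the path is reached with a 20.1 kcal/mol reaction energy in electronic energy between the minima at the two ends of the path at ωB97M-V/def2-TZVP//B3LYP-D3(BJ)/def2-SVP in the gas phase.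

What remains is how far each bond has come at the saddle point. For this, the charges are IAO charges and the bond orders are of Wiberg's kind, in the IAO basis, at B3LYP-D3(BJ)/def2-SVP. Among the bonds of the four-atom ring, C8-C7 has made 71% of its change in bond order at the transition state, and C8-C3 has made 47% of its change in bond order. For the arriving formyl group, C2-C3 has made 23% of its change in bond order. The former double bond is found with a C2-C7 bond order of 1.06. On average the three forming and breaking bonds stand at 47% of their change in bond order. As to where the saddle point stands on the path, the blind forecast that the transition state would be late does not hold: the transition state is central.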